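`N#C[C:2]#[N+:6][O-:4].O=C1CCC[CH:3]=[C:7]1Cl`

Let us draw the ring in which the bonds change: C2, N6, O4, C3 and C7, five atoms. Three of them come from one partner, `N#C[C:2]#[N+:6][O-:4]`, where C2 carries a cyano group and is drawn with a triple bond to N6, and N6 holds the formal positive charge next to the negative O4. The other two come from `O=C1CCC[CH:3]=[C:7]1Cl`, a six-membered ring with a ketone. There C7 bears the chlorine and sits next to the carbonyl carbon, and C3 is the alkene carbon with one hydrogen.

The product is `N#C[C:2]1=[N:6][O:4][C@H:3]2CCCC(=O)[C@@:7]12Cl`. Reading it against the two partners, C2-C7 forms and O4-C3 forms. C2-N6 drops to a double bond, and C7-C3 drops to a single bond. The new ring shares the C7-C3 edge with the old carbocycle, so we end with two fused rings, and C7 keeps its chlorine at the junction.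

What do we want to know? How long are the two new bonds at the start of the stretch in which the bonds change, and what has the energy already cost there? Where on that stretch does the transition state lie? Which of the two new bonds has come further at that point? And how high is the barrier?

Two conventions go on the board, so that every number has a meaning. For the energies: unless something else is named, an energy here is an electronic energy at B3LYP-D3(BJ)/def2-SVP in the gas phase, and a barrier is counted from the complex of the two partners. For the bonding: the bond orders are of Wiberg's kind, in the IAO basis and the charges are IAO charges.

Now we walk the path from the reactant end, with our eyes on the two gaps, carbon to carbon and oxygen to carbon. In the calculation, 4% into the stretch of the path in which the bonds change, the electronic energy at B3LYP-D3(BJ)/def2-SVP in the gas phase stands at 12.0 kcal/mol above the complex of the two partners; C2-C7 is 2.57 Å long (bond order 0.05), O4-C3 is 2.48 Å long (0.06).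

Next we look for the top of the profile and ask what the same two contacts are doing there. As for its place, the transition state comes at 34% of the stretch of the path in which the bonds change. At that point, 34% into the stretch of the path in which the bonds change, the electronic energy at B3LYP-D3(BJ)/def2-SVP in the gas phase stands at 18.8 kcal/mol above the complex of the two partners; C2-C7 is 2.22 Å long (bond order 0.28), O4-C3 is 2.23 Å long (0.25).

Does one new bond stand out at the top? By the computed bond orders, C2-C7 and O4-C3 are about equally far along at the transition state. How does the top compare with the whole course of the bond changes? On that count, judged by how far the bond changes have come, the transition state is early. And does the path show any pause between the changes? Here along the path the bonds change in one stage.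

That leaves the height. The path's own top amounts to an 18.8 kcal/mol barrier in electronic energy above the complex of the two partners at B3LYP-D3(BJ)/def2-SVP in the gas phase. Single-point energies on the same geometries give a 20.3 kcal/mol barrier in electronic energy above the complex of the two partners at ωB97M-V/def2-TZVP//B3LYP-D3(BJ)/def2-SVP in the gas phase.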